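At the reactant end of the path, where every bond stands as drawn, the molecule `CC(=O)[N:7]1[CH2:6][CH:4]=[C:5]1c1ccc([N+](=O)[O-])cc1` is built around a four-membered ring. The ring holds the nitrogen N7, the methylene carbon C6 and the two alkene carbons C4 and C5. N7 has three single bonds: to the acetyl carbon, to C5 and to C6. C6 is joined to C4, and C5-C4 is the double bond of the ring. C5 carries a phenyl ring with a nitro group at its para position, C4 carries one hydrogen and C6 carries two.

The reaction as drawn is `CC(=O)[N:7]1[CH2:6][CH:4]=[C:5]1c1ccc([N+](=O)[O-])cc1>>CC(=O)/[N:7]=[C:5](\c1ccc([N+](=O)[O-])cc1)[CH:4]=[CH2:6]`. As drawn, from left to right, this step is a ring opening of N-acyl-2-azetines to N-acyl-1-azadienes.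

On the right of the arrow the ring is gone, and a chain runs from the acetyl group through N7, C5 and C4 to C6, now the methylene end. N7 has two neighbours there, the acetyl carbon and C5. One bond breaks, N7-C6, and no hydrogen moves. N7-C5 rises to a double bond, C4-C6 rises to a double bond, and C5-C4 drops to a single bond. N7 keeps its acetyl group, and C5 keeps its aryl ring.

Throughout, unless something else is named, barriers are counted from the minimum at the reactant end of the path and given in electronic energy, in the gas phase, at B3LYP-D3(BJ)/def2-SVP. Here, bond orders are Wiberg bond orders in the IAO basis.

The bond to look at is N7-C6, the ring bond between the nitrogen and the methylene carbon. Once 1% of the stretch of the path in which the bonds change lies behind, the electronic energy at B3LYP-D3(BJ)/def2-SVP in the gas phase has come to 12.0 kcal/mol above the minimum at the reactant end of the path; N7-C6 measures 1.62 Å (bond order 0.92). The path runs in one stage.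

Where does the transition state lie? The transition state lies at 58% of the stretch of the path in which the bonds change. What has become of N7-C6 at that point? Once 58% of the stretch of the path in which the bonds change lies behind, the electronic energy at B3LYP-D3(BJ)/def2-SVP in the gas phase has come to 36.5 kcal/mol above the minimum at the reactant end of the path; N7-C6 measures 2.05 Å (bond order 0.54). How high is the barrier? The climb comes out as a barrier of 36.5 kcal/mol above the minimum at the reactant end of the path, in electronic energy at B3LYP-D3(BJ)/def2-SVP in the gas phase. Beside it stands a barrier of 38.3 kcal/mol above the minimum at the reactant end of the path, in electronic energy at ωB97M-V/def2-TZVP//B3LYP-D3(BJ)/def2-SVP in the gas phase.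

How far has the bond change come at the transition state? Judged by how far the bond change has come at the transition state, 48% (under 40% early, over 60% late), the transition state is central; the per cent of the stretch says where it lies on the way, which is another measure. Where along the stretch is the breaking bond half changed? N7-C6 is half changed at 59% of the stretch of the path in which the bonds change.

Past the saddle point, the atoms to look at are again N7 and C6. Once 95% of the stretch of the path in which the bonds change lies behind, the electronic energy at B3LYP-D3(BJ)/def2-SVP in the gas phase has come to 23.4 kcal/mol above the minimum at the reactant end of the path; N7-C6 measures 2.31 Å (bond order 0.15). From the point at 95% of that stretch the energy has 29.2 kcal/mol yet to fall to the minimum at the product end of the path. The calculation gives a reaction energy that comes to -5.8 kcal/mol between the minima at the two ends of the path, in electronic energy at B3LYP-D3(BJ)/def2-SVP in the gas phase.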